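Start with the bonds that have to break, and look at the step as drawn: `C/C(OC(C)C)=[C:9]1/[CH2:7][C:8](=O)[O:1]1>>CC(OC(C)C)=[C:9]=[O:1].O=[C:8]=[CH2:7]`. C7-C9 breaks, C8-O1 breaks, and no new bond forms. C7-C8 rises to a double bond, and O1-C9 rises to a double bond as well.

Now read the reactant for yourself: `C/C(OC(C)C)=[C:9]1/[CH2:7][C:8](=O)[O:1]1`. What do you see? You see a four-membered ring that holds one oxygen atom, with a carbonyl group on one side and an exocyclic carbon-carbon double bond on the other. The outer carbon of that double bond carries a methyl group and an isopropoxy group. And what does the ring become? C7 and C8 leave as `O=[C:8]=[CH2:7]`, while C9 and O1 leave with the outer carbon and its two groups as `CC(OC(C)C)=[C:9]=[O:1]`. The step drawn here, read from left to right, is a [2+2] cycloreversion of a 4-alkylidene beta-lactone to two ketenes.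

Two questions are open. How high is the saddle point between these two ends? And when somebody quotes "the barrier" of this step, which number do they mean?

You need a convention before any number: energies are given in electronic energy at ωB97M-V/def2-TZVP//B3LYP-D3(BJ)/def2-SVP in the gas phase, unless something else is named, and a barrier is counted from the reactant at its lowest located minimum. On that footing, the calculation gives this step a barrier of 51.9 kcal/mol in electronic energy above the reactant at its lowest located minimum at ωB97M-V/def2-TZVP//B3LYP-D3(BJ)/def2-SVP in the gas phase. Is that the one number you can quote? Watch what happens next. The saddle point and the two ends stay as they are, and what changes from here on is the kind of energy.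

Zero-point energy is the vibrational energy that a molecule keeps even in its lowest quantum state. Put that term in, and the step has a barrier of 49.1 kcal/mol in electronic energy with zero-point energy above the reactant at its lowest located minimum at ωB97M-V/def2-TZVP//B3LYP-D3(BJ)/def2-SVP in the gas phase. Going from electronic energy to electronic energy with zero-point energy at B3LYP-D3(BJ)/def2-SVP in the gas phase lowers the barrier, counted from the reactant at its lowest located minimum, by 2.8 kcal/mol.

Enthalpy comes next, and which way does it go? Going from electronic energy to enthalpy at B3LYP-D3(BJ)/def2-SVP in the gas phase lowers the barrier, counted from the reactant at its lowest located minimum, by 2.5 kcal/mol. With the energy piece in the same form as before, the step has a barrier of 49.4 kcal/mol in enthalpy above the reactant at its lowest located minimum at ωB97M-V/def2-TZVP//B3LYP-D3(BJ)/def2-SVP in the gas phase.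

Now go on to free energy, where the step has a barrier of 48.9 kcal/mol in free energy (harmonic, 1 atm) above the reactant at its lowest located minimum at ωB97M-V/def2-TZVP//B3LYP-D3(BJ)/def2-SVP in the gas phase. Going from electronic energy to free energy (harmonic, 1 atm) at B3LYP-D3(BJ)/def2-SVP in the gas phase lowers the barrier, counted from the reactant at its lowest located minimum, by 3.0 kcal/mol.

What about the treatment of the low modes? Change it, and you read a barrier of 48.9 kcal/mol in free energy (low modes after Grimme, 1 atm) above the reactant at its lowest located minimum at ωB97M-V/def2-TZVP//B3LYP-D3(BJ)/def2-SVP in the gas phase. And the standard state? Change that alone, and you read a barrier of 48.9 kcal/mol in free energy (harmonic, 1 M) above the reactant at its lowest located minimum at ωB97M-V/def2-TZVP//B3LYP-D3(BJ)/def2-SVP in the gas phase. Change both, and the step has a barrier of 48.9 kcal/mol in free energy (low modes after Grimme, 1 M) above the reactant at its lowest located minimum at ωB97M-V/def2-TZVP//B3LYP-D3(BJ)/def2-SVP in the gas phase.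

Where does the step lead, then? It leads to the two ketenes you met at the start. The path has a reaction energy in electronic energy between the minima at the two ends of the path at ωB97M-V/def2-TZVP//B3LYP-D3(BJ)/def2-SVP in the gas phase that comes to 33.3 kcal/mol. The path also has a reaction energy in electronic energy between the minima at the two ends of the path at B3LYP-D3(BJ)/def2-SVP in the gas phase that comes to 30.9 kcal/mol.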